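Start with the groups that sit on the reacting atoms. In the diazo compound `CC[C:8](C(=O)OC)=[N+:7]=[N-:4]`, C8 carries an ethyl group and a methyl ester group and is joined to N7, and N7 is joined to the terminal N4. In the alkene `N#C[C:2](C#N)=[CH2:5]`, C2 bears two cyano groups and C5 is a bare methylene end, with a double bond between them. Each molecule thus offers two reacting ends: C8 and N4 on one, C2 and C5 on the other.

Which end meets which? Two pairings are open, and each product is a ring of five atoms. On the substituted carbon at nitrogen path, C8-C5 and N4-C2 are the new bonds: `CC[C:8](C(=O)OC)=[N+:7]=[N-:4].N#C[C:2](C#N)=[CH2:5]>>CC[C@@:8]1(C(=O)OC)[N:7]=[N:4][C:2](C#N)(C#N)[CH2:5]1`. The ring of `CC[C@:8]1(C(=O)OC)[CH2:5][C:2](C#N)(C#N)[N:4]=[N:7]1` has C8 bonded to the methylene carbon and the dicyano carbon bonded to nitrogen. On the substituted carbon at carbon path, C8-C2 and N4-C5 are the new bonds: `CC[C:8](C(=O)OC)=[N+:7]=[N-:4].N#C[C:2](C#N)=[CH2:5]>>CC[C@:8]1(C(=O)OC)[N:7]=[N:4][CH2:5][C:2]1(C#N)C#N`. The ring of `CC[C@:8]1(C(=O)OC)[N:7]=[N:4][CH2:5][C:2]1(C#N)C#N` joins C8 directly to C2. In both products, C2-C5 drops to a single bond and C8-N7 drops to a single bond.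

What should the structures favour? The forecaster reasoned that C8 would be the nucleophilic end of the dipole and N4 the electrophilic end. It thought that the ester group would damp this polarity and leave it uninverted. It reasoned that the two cyano groups would pull the empty frontier orbital onto C5, and that C2 would be left as the carbanion-like site. The matched pairing should therefore be C8 with C5 and N4 with C2. The other pairing would send the nucleophilic carbon to the site already rich in electrons, at a cost in orbital overlap. The forecaster argued that joining C8 to C2 would also build two adjacent fully substituted carbons. The forecaster expected that the substituted carbon at nitrogen path would have the lower barrier, and it guessed a value for the gap.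

The level is ωB97M-V/def2-TZVP//B3LYP-D3(BJ)/def2-SVP in the gas phase and the energies are given in electronic energy, unless something else is named; a barrier is counted from the separated molecules. The blind forecast that the substituted carbon at nitrogen path would have the lower barrier holds: the barrier in electronic energy above the separated molecules at ωB97M-V/def2-TZVP//B3LYP-D3(BJ)/def2-SVP in the gas phase on the substituted carbon at carbon path, 9.8 kcal/mol, is higher than that on the substituted carbon at nitrogen path, 7.0 kcal/mol. On the size of the gap, the blind forecast of 6.0 kcal/mol for the gap by which the substituted carbon at nitrogen path would lie below the other, both barriers taken in electronic energy above the separated molecules at ωB97M-V/def2-TZVP//B3LYP-D3(BJ)/def2-SVP in the gas phase, came out 3.2 kcal/mol too large.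

What do the two saddle points look like? Both hold the reacting atoms in a ring of five atoms, and in both the ester carbonyl group is s-trans to the reacting C8-N7 bond. By bond order is meant the Wiberg bond order in the IAO basis, at B3LYP-D3(BJ)/def2-SVP.

Take the substituted carbon at nitrogen path. Its saddle point shows 2.03 Å for C8-C5 and 2.51 Å for N4-C2 at the transition state of the substituted carbon at nitrogen path. In terms of bond order, C8-C5 has made 49% of its change in bond order, and N4-C2 has made 21% of its change in bond order. C8-C5 is further along than N4-C2 at the transition state of the substituted carbon at nitrogen path.

The substituted carbon at carbon path comes next, with 2.49 Å for C8-C2 and 1.85 Å for N4-C5 at the transition state of the substituted carbon at carbon path. Its bond orders tell this story: C8-C2 has made 25% of its change in bond order, and N4-C5 has made 54% of its change in bond order. At the transition state of the substituted carbon at carbon path, C8-C2 is less advanced than N4-C5. As for the position along the path, the transition state is early in both paths.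

With both saddle points described, the two paths can be set side by side. The substituted carbon at nitrogen path is favoured over the substituted carbon at carbon path, of the paths computed. In the calculation, the barrier in electronic energy above the separated molecules at ωB97M-V/def2-TZVP//B3LYP-D3(BJ)/def2-SVP in the gas phase of the substituted carbon at nitrogen path lies 2.8 kcal/mol below that of the substituted carbon at carbon path.

What of the ring products themselves? The reaction energy in electronic energy between the separate, relaxed molecules of the two sides at ωB97M-V/def2-TZVP//B3LYP-D3(BJ)/def2-SVP in the gas phase on the substituted carbon at carbon path, -27.1 kcal/mol, is lower than that on the substituted carbon at nitrogen path, -25.0 kcal/mol.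

Finally, for the same two saddle points, the barrier in electronic energy above the separated molecules at B3LYP-D3(BJ)/def2-SVP in the gas phase on the substituted carbon at carbon path, 5.5 kcal/mol, is higher than that on the substituted carbon at nitrogen path, 3.2 kcal/mol.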